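A: Every bond and every ring stays in place across this step, and the start and the end are drawn alike: `[cH:6]1c(cc[c:1]([c:4]1-[c:10]1[c:11]2c(c(=O)n([cH:9]1)C)[nH]c(C(NCC)=O)[cH:8]2)[N:5]1c2c(C[CH2:7]1)cccc2C)S(=O)(CC)=O`

B: Which part moves?

A: The moving part is C10-C4, the bond between the pyridone ring and the benzene ring that carries the ethylsulfonyl group. The step is a rotation about the bond that joins two aromatic rings, through the plane.

B: What sits beside that bond on each ring?

A: Around C10-C4, C11 belongs to a fused ring, C9 bears a hydrogen, C1 bears a nitrogen substituent and C6 bears a hydrogen The fused ring at C11 is a pyrrole, and H8 sits on its carbon bonded to C11. C9 lies between C10 and the methylated ring nitrogen of the pyridone. On the benzene ring, C6 is bonded to the carbon bearing the ethylsulfonyl group, and N5 belongs to a methylindoline.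

B: And the path through the plane?

A: Going through the plane brings C11 past C6 and C9 past C1

B: What supplied the figures?

A: The structures and energies are those of a neural network potential, OrbMol v2.

B: The forecaster read the drawing and reasoned that C9 offered only the small H9, while C11, a ring-fusion carbon, held H8 at a peri-like post, splayed outward by the pyrrole ring. On the benzene side it weighed C6 with only H6 against C1 with the bulky methylindoline nitrogen, and it judged this passage the easier of the pair, since the other route pushed the indoline against H8. It pictured both contacts being relieved at once, with the indoline rotating about its bond to C1 until it stood almost perpendicular to the benzene ring, and mistakenly thought that this offered H9 the indoline's thin edge rather than its flat face. Angle bending at C4, C10 and C1 was still needed, it reasoned, and the face-to-face attraction between indoline and pyridone in the twisted minimum was lost in the flat form, which raised the barrier a little. The sulfonyl, amide and carbonyl groups it set aside as remote spectators, and conjugation gained at planarity offset little. It settled on a wide starting twist and a moderate barrier.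

A: Now the calculation. How did the twist run?

B: The twist about C10-C4 passes from about 50° through 1° at the saddle to about 45° On the twist at the start the forecaster named 60°, which is about 10° too wide

A: What does the saddle point look like?

B: At the transition state the torsion angle C11-C10-C4-C1 comes to -179° At the saddle point, where C11 meets C6, H8···H6 is down to 1.69 Å

A: And the other contact?

B: Where C9 passes C1, the nearest approach is H9···N5 at 2.06 Å

A: And the bond and the angle at the axis?

B: C10-C4 runs from 1.48 Å through 1.49 Å at the saddle point to 1.48 Å The angle C10-C4-C1 reads 127° in the transition structure, against 123° before the turn and 124° after the turn

A: Does anything beyond the pair of rings take part?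

B: The group joined through C1-N5 turns as well

A: And the energy?

B: The measure is gas-phase electronic energy, from the starting minimum. The calculation shows a climb of 5.9 kcal/mol to the saddle point. One starting conformer lies behind the barrier.

A: How did the forecast barrier do?

B: The guess for the barrier, 11.0 kcal/mol, was 5.1 kcal/mol too high

A: What stands behind these values?

B: The potential was trained to match ωB97M-V in def2-TZVPD.

A: How do the start and the end compare?

B: End minus start is 0.8 kcal/mol, too little to call one the lower

A: And the other way through the plane?

B: The passage with C11 facing C1 was not computed.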